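Notes to self on this ring contraction. Start from the drawing of the reactant, `O=[C:7]1C[CH:1]=[C:2](O)[CH:5]1O`. It is a five-membered carbocycle. C7 is the ketone carbon, bonded on one side to C5 and on the other to a plain methylene group. C5 carries a hydroxyl group and a hydrogen. C2 is the next ring atom, also with a hydroxyl group, and it is drawn with a double bond to C1, which bears one hydrogen and links back to the methylene group.

Now the product, `O=[C:7]1C[CH:1]1/[C:2](O)=[CH:5]/O`. C7, the methylene carbon and C1 make a three-membered ring that keeps the ketone oxygen on C7. C2 and C5 have left the ring and hang from C1 as a side chain, each still holding its hydroxyl group.

Reading the change off the two drawings: C5-C7 breaks and C7-C1 forms, so the acyl carbon moves from one end of the C5, C2, C1 unit to the other end. Meanwhile C2-C1 drops to a single bond and C5-C2 rises to a double bond. At the saddle point the reacting atoms C7, C1, C2 and C5 form a ring of four atoms.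

The saddle point and the minima on both sides were optimised at B3LYP-D3(BJ)/def2-SVP; every other level is a single point on those geometries. Questions I want answered for later. How high is the barrier at the level of the geometries? What does each of the other levels give for it? How far does the number move from level to level, and what does the dispersion term do?

Convention before any number: energies are given in electronic energy at B3LYP-D3(BJ)/def2-SVP in the gas phase, unless something else is named, and a barrier is counted from the minimum at the reactant end of the path.

For the climb itself, on the geometries optimised at B3LYP-D3(BJ)/def2-SVP, the saddle point's and those of the minima on both sides, the barrier in electronic energy above the minimum at the reactant end of the path in the gas phase comes to 61.8 kcal/mol at B3LYP-D3(BJ)/def2-SVP, 61.9 kcal/mol at B3LYP/def2-SVP, 63.0 kcal/mol at M06-2X/def2-TZVP and 65.9 kcal/mol at ωB97M-V/def2-TZVP.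

Reaction energies next, in the same order of levels. Between the two end minima the calculation finds a 35.7 kcal/mol reaction energy in electronic energy between the minima at the two ends of the path at B3LYP-D3(BJ)/def2-SVP in the gas phase. Leaving out the dispersion term gives a 34.8 kcal/mol reaction energy in electronic energy between the minima at the two ends of the path at B3LYP/def2-SVP//B3LYP-D3(BJ)/def2-SVP in the gas phase. Then comes a 34.7 kcal/mol reaction energy in electronic energy between the minima at the two ends of the path at M06-2X/def2-TZVP//B3LYP-D3(BJ)/def2-SVP in the gas phase. The fourth value is a 37.5 kcal/mol reaction energy in electronic energy between the minima at the two ends of the path at ωB97M-V/def2-TZVP//B3LYP-D3(BJ)/def2-SVP in the gas phase.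

Now the shifts of the barrier against the geometry's own level. On the dispersion question, at B3LYP-D3(BJ)/def2-SVP, in electronic energy, the D3(BJ) dispersion term moves the barrier, counted from the minimum at the reactant end of the path, by 0.1 kcal/mol, which counts as about the same. For the next level, going from B3LYP-D3(BJ)/def2-SVP to M06-2X/def2-TZVP//B3LYP-D3(BJ)/def2-SVP, in electronic energy in the gas phase, raises the barrier, counted from the minimum at the reactant end of the path, by 1.2 kcal/mol. And for the remaining one, going from B3LYP-D3(BJ)/def2-SVP to ωB97M-V/def2-TZVP//B3LYP-D3(BJ)/def2-SVP, in electronic energy in the gas phase, raises the barrier, counted from the minimum at the reactant end of the path, by 4.1 kcal/mol.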